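Start with what hangs on the atoms that react. The diene `Cl/[CH:3]=[CH:7]/[CH:5]=[CH2:9]` carries a chlorine on C3, one of its ends, while its other end, C9, is a bare methylene. The aldehyde `Fc1ccc(C[CH:4]=[O:6])cc1` has a benzyl group on its carbonyl carbon C4, with a fluorine on the benzene ring, and its oxygen O6 carries nothing else. The whole step as drawn is `Cl/[CH:3]=[CH:7]/[CH:5]=[CH2:9].Fc1ccc(C[CH:4]=[O:6])cc1>>Fc1ccc(C[C@H:4]2[C@@H:3](Cl)[CH:7]=[CH:5][CH2:9][O:6]2)cc1`.

The step drawn here, read from left to right, is a hetero-Diels-Alder reaction of a diene with a heterodienophile.

Two bonds form, C3-C4 and C9-O6. C4-O6 drops to a single bond, C3-C7 and C5-C9 each drop to a single bond, and C7-C5 rises to a double bond. The product is a six-membered ring holding O6, with the chlorine on C3 and the benzyl group on the neighbouring C4. The transition state is endo, with a ring of six reacting atoms.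

From the structures alone the forecaster reasoned that an aldehyde is a weak partner for a diene with no strong activating group. The chlorine on C3 should not lower the barrier much. With no acid on the carbonyl, both partners would have to pay for distortion. For the overall energy the forecaster reasoned that two pi bonds are traded for two sigma bonds. The balance should lie on the product side. The forecaster expected the strong carbonyl pi bond to keep the gain under that of an all-carbon ring closure.

As for the height of the step, the level is ωB97M-V/def2-TZVP//B3LYP-D3(BJ)/def2-SVP in the gas phase, the energies are given in electronic energy and a barrier is counted from the separated molecules, unless something else is named. The calculation places the step at a barrier of 23.6 kcal/mol at ωB97M-V/def2-TZVP//B3LYP-D3(BJ)/def2-SVP in the gas phase, in electronic energy, above the separated molecules. The blind forecast of 30.0 kcal/mol for the barrier in electronic energy above the separated molecules at ωB97M-V/def2-TZVP//B3LYP-D3(BJ)/def2-SVP in the gas phase turned out 6.4 kcal/mol too high.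

Now take the kinds of energy one at a time. Counting zero-point energy gives a barrier of 26.0 kcal/mol at ωB97M-V/def2-TZVP//B3LYP-D3(BJ)/def2-SVP in the gas phase, in electronic energy with zero-point energy, above the separated molecules. Enthalpy gives a barrier of 24.8 kcal/mol at ωB97M-V/def2-TZVP//B3LYP-D3(BJ)/def2-SVP in the gas phase, in enthalpy, above the separated molecules. The free-energy count shows a barrier of 40.8 kcal/mol at ωB97M-V/def2-TZVP//B3LYP-D3(BJ)/def2-SVP in the gas phase, in free energy (harmonic, 1 atm), above the separated molecules.

The treatment of low modes after Grimme gives each vibration an entropy between that of a harmonic oscillator and that of a free rotor, the softer the vibration the closer to the rotor, while zero-point energy and enthalpy stay harmonic. With that treatment the calculation has a barrier of 41.0 kcal/mol at ωB97M-V/def2-TZVP//B3LYP-D3(BJ)/def2-SVP in the gas phase, in free energy (low modes after Grimme, 1 atm), above the separated molecules. Changing the standard state brings two further figures. The harmonic count then stands at a barrier of 38.9 kcal/mol at ωB97M-V/def2-TZVP//B3LYP-D3(BJ)/def2-SVP in the gas phase, in free energy (harmonic, 1 M), above the separated molecules. The low-mode count stands at a barrier of 39.1 kcal/mol at ωB97M-V/def2-TZVP//B3LYP-D3(BJ)/def2-SVP in the gas phase, in free energy (low modes after Grimme, 1 M), above the separated molecules.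

So far every figure has started from the separated molecules. The two partners also form a complex, and the count can start there. From that minimum the saddle point stands at a barrier of 28.2 kcal/mol at ωB97M-V/def2-TZVP//B3LYP-D3(BJ)/def2-SVP in the gas phase, in electronic energy, above the complex of the two partners. Its free-energy counterpart is a barrier of 33.6 kcal/mol at ωB97M-V/def2-TZVP//B3LYP-D3(BJ)/def2-SVP in the gas phase, in free energy (harmonic, 1 M), above the complex of the two partners. Counted from the complex of the two partners the barrier in electronic energy at B3LYP-D3(BJ)/def2-SVP in the gas phase is 7.2 kcal/mol higher than counted from the separated molecules. One caution: in a basis of this size each partner borrows the other's basis functions once the two are close, which lowers the complex and the transition state by a few kcal/mol against the separated molecules (basis-set superposition).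

Now the other end of the path. The step has a -18.2 kcal/mol reaction energy at B3LYP-D3(BJ)/def2-SVP in the gas phase, in electronic energy, between the minima at the two ends of the path. The calculation also shows a -19.4 kcal/mol reaction energy at ωB97M-V/def2-TZVP//B3LYP-D3(BJ)/def2-SVP in the gas phase, in electronic energy, between the minima at the two ends of the path. Counting between free molecules gives a -29.2 kcal/mol reaction energy at ωB97M-V/def2-TZVP//B3LYP-D3(BJ)/def2-SVP in the gas phase, in electronic energy, between the separate, relaxed molecules of the two sides. The blind forecast of -18.0 kcal/mol for the reaction energy in electronic energy between the separate, relaxed molecules of the two sides at ωB97M-V/def2-TZVP//B3LYP-D3(BJ)/def2-SVP in the gas phase turned out 11.2 kcal/mol too high.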